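A: The first side consists of two molecules. One is `[H]/[N:8]=[CH:10]\[OH:9]`: N8 is doubly bonded to C10, and C10 carries H10 and the hydroxyl oxygen O9, which carries H9. Its partner is `C/[CH:6]=[C:3](/C)[NH2:2]`: C6 is doubly bonded to C3, each of these two carbons carries a methyl group, and C3 carries the amino nitrogen N2, one of whose hydrogens is H2. Labels run through the whole chain; which of several like atoms carries a label into the next step is our convention and no finding. From the first structure to the last, by the labels: C6-C10, H2-N8, C3-H10 and N2-H9 are there at the end and were not at the start; N2-H2, C10-H10 and O9-H9 were there at the start and are not at the end.

B: Noted. Which of these changes fall in which step? What molecule stands between the two steps? How high does each saddle point lie?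

A: Take the first step. C10 is the carbon of the imine group, H2 sits on N2, and C6 is the alkene carbon that bears a hydrogen and a methyl group. In step 1 C6-C10 and H2-N8 form and N2-H2 breaks.

B: What does that give, as drawn?

A: One molecule, `[H]/[N:2]=[C:3](\C)[CH:6](C)[CH:10]([NH2:8])[OH:9]`. C6 is bonded to C3, to C10, to its methyl group and to one hydrogen. C10 carries H10, the hydroxyl group on O9 and the amino nitrogen N8, which carries the former H2. N2 carries one hydrogen and is doubly bonded to C3. Between the two drawings C3-C6 drops to a single bond, C3-N2 rises to a double bond, and C10-N8 drops to a single bond.

B: Do O9 and H9 take part in this step?

A: Neither changes partner between these two drawings: O9 is bonded to C10 and to H9 on both sides.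

B: And the picture at the saddle point? How far has each changing bond come?

A: The reacting atoms form a ring of six atoms there: C6, C10, N8, H2, N2 and C3. On the measures used: the charges are IAO charges and the bond orders are of Wiberg's kind, in the IAO basis, at B3LYP-D3(BJ)/def2-SVP on the data set's geometries. The calculation finds C6-C10 with a bond order of 0.33 at the saddle point of step 1, H2-N8 with a bond order of 0.52 and N2-H2 with a bond order of 0.38. Among the bonds that change order alone it has C3-C6 with a bond order of 1.39, C3-N2 with a bond order of 1.43 and C10-N8 with a bond order of 1.42. The optimised structure shows lengths of 2.29 Å for C6-C10 and 1.23 Å for H2-N8 and 1.38 Å for N2-H2.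

B: Now the height of that saddle point.

A: A word on the energies comes before any of them. What is given here are electronic energies, without zero-point or thermal corrections, at B3LYP-D3/TZVP in the gas phase, and a barrier counts from the side before its step, each molecule optimised on its own. From the RGD1 data set come the energies, at B3LYP-D3/TZVP; from us the bond orders and charges, at B3LYP-D3(BJ)/def2-SVP on its geometries; the set tied each saddle point to its reaction by a trained classifier and reports no path followed from any of them at a DFT level. Computed for the step is a barrier of 24.2 kcal/mol for step 1. Beside it stands a reaction energy of -16.1 kcal/mol for step 1.

B: On to the second step. What in `[H]/N=C(\C)C(C)C(N)O` can change?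

A: Read it by the labels. C10 carries H10 and O9, and O9 carries H9. N2 is doubly bonded to C3, and C6 stands between C3 and C10. In step 2 C3-H10 and N2-H9 form and C10-H10 and O9-H9 break.

B: Which molecule is that?

A: `C[CH:3]([NH2:2])[CH:6](C)[C:10]([NH2:8])=[O:9]`. C10 is doubly bonded to O9 and carries the amino nitrogen N8, an amide group as drawn. C3 carries the former H10, a methyl group and the amino nitrogen N2, and N2 carries the former H9. Between the two drawings C10-O9 rises to a double bond and C3-N2 drops to a single bond.

B: Does N8 take part?

A: N8 is bonded to C10 on both sides of the second step and stands outside the ring of reacting atoms.

B: Two hydrogens, H10 and H9, each with an old and a new partner. What does the saddle point show for the four bonds?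

A: Here too the reacting atoms form a ring of six atoms: C3, H10, C10, O9, H9 and N2. For the pair of bonds on H10 the computed values are C3-H10 with a bond order of 0.25 at the saddle point of step 2 and C10-H10 with a bond order of 0.54. For the pair on H9 they are N2-H9 with a bond order of 0.76 and O9-H9 with a bond order of 0.13. The two bonds that change order come out as C10-O9 with a bond order of 1.36 and C3-N2 with a bond order of 1.44. In distances, that picture has lengths of 1.79 Å for C3-H10 and 1.05 Å for N2-H9 and 1.37 Å for C10-H10 and 1.73 Å for O9-H9.

B: And the energies of this step?

A: The step has a barrier of 47.8 kcal/mol for step 2. Its balance is a reaction energy of -20.8 kcal/mol for step 2. For the reverse direction there is a reverse barrier of 68.6 kcal/mol for step 2.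

B: The final side is reached. May the two steps be read on one scale?

A: A caution belongs here. The data set computed each step by itself, as a separate entry. Laying them end to end is our doing: one entry's product is the next entry's reactant, and its energies in the two entries agree within 0.05 kcal/mol. Nothing in the numbers says that a molecule would take this road.

B: With that said, what does the joined profile tell?

A: Now the barriers on either side of the middle structure. From the product of step 1 the way back is lower than the way on: 40.3 kcal/mol back over step 1's saddle point, 47.8 kcal/mol on over step 2's. The largest barrier, 47.8 kcal/mol, is step 2's, and no rise to a later saddle point is larger: judged by electronic energy, step 2 is the slowest step of this chain.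

B: And the heights?

A: Now the heights of the joined profile. The highest point of this chain is the saddle point of step 2, 31.7 kcal/mol above the starting molecules. This chain ends 36.9 kcal/mol below the starting molecules. For the second step, spelled out: the saddle point of step 2 lies 31.7 kcal/mol above the starting molecules: the product of step 1 lies 16.1 kcal/mol below the starting molecules, and step 2's barrier of 47.8 kcal/mol comes on top of that.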